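`C[C:8]1=[N:7][C@H:5](C)[CH2:9]1`

C9-C5 is the one bond on the board that has to break, while C9-C8 and N7-C5 are the two that have to end up double, and C8-N7 is the one that has to end up single. Let us write the step out with its labels: `C[C:8]1=[N:7][C@H:5](C)[CH2:9]1>>C[C:8](/[N:7]=[CH:5]/C)=[CH2:9]`.

We read the left side slowly. `C[C:8]1=[N:7][C@H:5](C)[CH2:9]1` is a ring of four atoms, with C8, N7, C5 and C9 in that order around it. C8 bears a methyl group and is doubly bonded to N7. C5 bears the other methyl group and one hydrogen, and it is a stereocentre as drawn. C9 is a methylene carbon joined to both C5 and C8.

Now the right side. `C[C:8](/[N:7]=[CH:5]/C)=[CH2:9]` has no ring: the atoms run in an open chain from C9 through C8 and N7 to C5. C8 still bears its methyl group, and C5 keeps its methyl group and its hydrogen. C9 is now a terminal methylene carbon, and the stereocentre at C5 is gone. So the ring bond C9-C5 breaks, C8-N7 drops to a single bond, N7-C5 rises to a double bond and C9-C8 rises to a double bond.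

As drawn, from left to right, this step is a four-electron ring opening of a 1-azetine.

We want to walk this path from the ring end to the chain end, with C9-C5 as our guide. For that walk we need our terms on the board. The level is B3LYP-D3(BJ)/def2-SVP in the gas phase and the energies are given in electronic energy, unless something else is named; a barrier is counted from the minimum at the reactant end of the path. Bond orders are Wiberg bond orders in the IAO basis and charges are IAO charges.

Partway up, how long is C9-C5 and what bond order does it have? 25% into the stretch of the path in which the bonds change, the electronic energy at B3LYP-D3(BJ)/def2-SVP in the gas phase stands at 30.5 kcal/mol above the minimum at the reactant end of the path; C9-C5 is 2.01 Å long (bond order 0.75).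

Where does the transition state lie? The transition state lies at 37% of the stretch of the path in which the bonds change. Judged by how far the bond changes have come, the transition state is central.

How high does the pass stand? The calculation gives a barrier of 33.3 kcal/mol in electronic energy above the minimum at the reactant end of the path at B3LYP-D3(BJ)/def2-SVP in the gas phase. Beside it stands a barrier of 36.0 kcal/mol in electronic energy above the minimum at the reactant end of the path at ωB97M-V/def2-TZVP//B3LYP-D3(BJ)/def2-SVP in the gas phase.

And at what place on the path does C9-C5 reach the midway mark of its change? C9-C5 is half changed at 40% of the stretch of the path in which the bonds change.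

How many stages does the path pass through? The path has a single stage.

On the other side of the pass we look at C9-C5 again: 97% into the stretch of the path in which the bonds change, the electronic energy at B3LYP-D3(BJ)/def2-SVP in the gas phase stands at 9.6 kcal/mol above the minimum at the reactant end of the path; C9-C5 is 2.62 Å long (bond order 0.11).

The point at 97% of that stretch is not the path's end: its energy stands 15.2 kcal/mol above the minimum at the product end of the path. For the whole step the calculation finds a reaction energy of -5.6 kcal/mol in electronic energy between the minima at the two ends of the path at B3LYP-D3(BJ)/def2-SVP in the gas phase.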